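`C[N+:9](C)([O-:7])[CH2:3]/[CH:5]=[CH:4]/c1cccc(F)c1>>C[N:9](C)[O:7][C@@H:4](c1cccc(F)c1)[CH:5]=[CH2:3]`

`C[N+:9](C)([O-:7])[CH2:3]/[CH:5]=[CH:4]/C1CCC1>>C[N:9](C)[O:7][C@@H:4](C1CCC1)[CH:5]=[CH2:3]`

The pair shown is made of two reactions of a single class: each time, from left to right as drawn, a [2,3]-Meisenheimer rearrangement of an allylic amine oxide.

The 3-fluorophenyl member and the cyclobutyl member share one chain of five reacting atoms, O7, N9, C3, C5 and C4, and both carry two methyl groups on N9. On the left-hand side, N9 bears a formal positive charge and O7, bonded to N9 alone, a formal negative charge. N9 is also bonded to C3, a methylene carbon, and C3 is bonded to C5, which is joined to C4 by a double bond. On the right-hand side both formal charges are gone: N9 is a neutral nitrogen, and O7 is bonded to N9 and C4. In each reaction C4-O7 forms and C3-N9 breaks. C5-C3 rises to a double bond, which leaves C3 as a terminal methylene, and C4-C5 drops to a single bond. The right-hand C4 is a stereocentre bearing O7, C5, a hydrogen and the varied group. That group is the one change between the members: a 3-fluorophenyl ring in one, a cyclobutyl ring in the other. On both sides it sits directly on C4, an atom whose bonds change.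

A difference of 1.0 kcal/mol or less is too close to call; above that, the lower reaction energy is the more negative or less positive one; for both members the reaction energy is taken between the reactant and the product, each at its lowest located minimum, right-hand side less left-hand side; reactants and products keep the structures optimised at B3LYP-D3(BJ)/def2-SVP, at whichever level their energy is computed; the four reaction energies are electronic energies, computed for the gas phase.

At B3LYP-D3(BJ)/def2-SVP the reaction energy of the 3-fluorophenyl member is -12.6 kcal/mol and that of the cyclobutyl member -17.4 kcal/mol; the cyclobutyl member's reaction energy is the lower of the two, by 4.8 kcal/mol.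

Taken at ωB97M-V/def2-TZVP, the reaction energy is -11.4 kcal/mol in the 3-fluorophenyl member's case and -13.4 kcal/mol in the cyclobutyl member's; the difference comes to 2.0 kcal/mol, and the lower value belongs to the cyclobutyl member.

The difference, the cyclobutyl member's reaction energy less the 3-fluorophenyl member's, is what a formal exchange would cost or give: the cyclobutyl member's reaction forwards together with the 3-fluorophenyl member's backwards.

Between B3LYP-D3(BJ)/def2-SVP and ωB97M-V/def2-TZVP the shifts in reaction energy are +1.2 kcal/mol for the 3-fluorophenyl member, +4.0 kcal/mol for the cyclobutyl member; with its sign, the difference is -4.8 kcal/mol before and -2.0 kcal/mol after the change, 2.8 kcal/mol apart.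

Within the class (128 counted pairs from 81 reactions), a reaction energy shifts by 2.7 kcal/mol in the median, a difference by 0.7 kcal/mol (sizes only); eight in ten differences change by 1.2 kcal/mol at most; ranking is possible at B3LYP-D3(BJ)/def2-SVP for 81 pairs: at ωB97M-V/def2-TZVP the ranking comes out the same in 63, opposite in none, too close to call in 18; this pair is one of the pairs counted for the class.

Given a further pair from this class, the difference at B3LYP-D3(BJ)/def2-SVP serves as the estimate at ωB97M-V/def2-TZVP, to within 1.2 kcal/mol eight times out of ten; in 63 of the 81 ranked pairs the lower member stays the same; for a single reaction energy the median shift is 2.7 kcal/mol: at least twice a difference's 0.7 kcal/mol; what is measured is the change of level, not the error of either level.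

For this pair the rule is off by 2.8 kcal/mol, a miss outside the 1.2 kcal/mol that covers eight pairs in ten; at B3LYP-D3(BJ)/def2-SVP as at ωB97M-V/def2-TZVP, the lower reaction energy belongs to the cyclobutyl member.

How often such an estimate holds was counted on some computed cases of the class; for further cases it may hold less often.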